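`CC(=O)[C:8]#[N+:3][O-:4].N#CC[CH:2]=[CH2:9]`

Notes for later, one cycloaddition step. Start with the ring of reacting atoms at the saddle point: five atoms, running C8, N3, O4, C9, C2 and back to C8. The step as drawn: `CC(=O)[C:8]#[N+:3][O-:4].N#CC[CH:2]=[CH2:9]>>CC(=O)[C:8]1=[N:3][O:4][CH2:9][C@H:2]1CC#N`. Three of those atoms come from one partner and two from the other.

The first partner is a nitrile oxide, `CC(=O)[C:8]#[N+:3][O-:4]`: C8 is triply bonded to N3, N3 carries the formal plus, O4 carries the formal minus, and an acetyl group stands on C8. The second partner is `[CH2:9]=[CH:2]CC#N`, with a double bond between C2 and C9. C9 is the methylene end, and C2 holds one hydrogen and a cyanomethyl chain.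

What has to happen? Each partner offers two ends: C8 and O4 on one side, C2 and C9 on the other. Joining them pair by pair closes a ring, and there are two ways of pairing. The drawing says which one applies here: in `CC(=O)[C:8]1=[N:3][O:4][CH2:9][C@H:2]1CC#N`, C8 is bonded to C2 and O4 to C9, so the oxygen ends up on the methylene carbon and the cyanomethyl chain on the ring carbon next to C8.

The product is a five-membered ring, an isoxazoline, and it has no formal charges. Counting on the drawing, there are two new bonds, while the triple bond and the alkene double bond each lose one order. No hydrogen moves. The acetyl group and the cyano group look the same on both sides of the arrow. C2 comes out with four different substituents: hydrogen, C8, C9 and the cyanomethyl carbon. All of this is one step, with one saddle point between the partners and the product.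

Each number in a solvent rests on single points at the gas-phase geometries, in electronic energy at B3LYP-D3(BJ)/def2-SVP, and is set against the gas phase; the barrier is counted from the complex of the two partners; up to 0.5 kcal/mol counts as about the same. The calculation finds a barrier of 14.7 kcal/mol in the gas phase. In the conductor-like model acetonitrile lowers the barrier by 1.7 kcal/mol and toluene lowers it by 0.9 kcal/mol. In SMD acetonitrile lowers the barrier by 1.3 kcal/mol and toluene lowers it by 0.1 kcal/mol: the second counts as about the same as in the gas phase. The two continuum models part most for toluene: SMD gives a barrier 0.8 kcal/mol higher than the conductor-like model. Charges are IAO charges. The labelled atoms are C8, N3 and O4 of the nitrile oxide and C2 and C9 of the alkene: C8-C2 forms, O4-C9 forms, C8-N3 drops to a double bond, C2-C9 drops to a single bond, and N3-O4 is drawn single on both sides. The labelled atoms bear 0.22 e less charge, whatever its sign, at the transition state than at the reactant end of the path. In every 100 steps computed alike whose labelled atoms bear over 0.10 e less charge, signs aside, at the transition state, acetonitrile in the conductor-like model lowers the barrier in 31, raises it in 31 and leaves it about the same in 38: this step belongs to the 31 with the lower barrier; in SMD acetonitrile lowers this step's barrier.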